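`O[C:2](O)=[NH:3].C[CH:5]=[CH2:6]`

On seeing the two double bonds, the forecaster thought of a thermal four-centre closure whose orbital overlap should be poor. From that it reasoned that the barrier should be high, with only a little polar help expected. The forecaster reasoned that the lone pair on N3 should make nitrogen the nucleophilic end of the imine, and that the two hydroxyl groups on C2 should push charge toward N3. It reasoned that the unsubstituted terminal carbon C6 should be the open end of the alkene, and, mistakenly, that attack there would leave positive character on C5, where the methyl group could stabilise it (attack by a nucleophile would leave negative character on C5). The C6-N3 contact was therefore expected to be comparatively short at the saddle point. The C5-C2 contact was expected to remain long, since the forecaster thought these two carbons electronically mismatched. The forecaster argued that the small ring would have to be largely set up before the second bond could profit, and that the reaction should release little energy. On the position of the saddle point along the path, the forecaster concluded that it should be central.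

The structures as drawn fix the bookkeeping. In the reaction `O[C:2](O)=[NH:3].C[CH:5]=[CH2:6]>>C[CH:5]1[C:2](O)(O)[NH:3][CH2:6]1`, partner A is `[CH2:6]=[CH:5]C`, which bears C5 and C6, and partner B is `[NH:3]=[C:2](O)O`, which bears C2 and N3. C5-C2 forms and C6-N3 forms, while C5-C6 drops to a single bond and C2-N3 drops to a single bond. The product `C[CH:5]1[CH2:6][NH:3][C:2]1(O)O` is a ring of four atoms that keeps both hydroxyl groups on C2 and the methyl group on C5. At the saddle point the reacting atoms likewise make up a ring of four atoms.

Geometry comes next. The optimised saddle point has a C5-C2 distance of 2.17 Å at the transition state, against a C5-C2 distance of 1.56 Å at the product end of the path. For this carbon-carbon contact, the blind forecast of 2.45 Å for C5-C2 at the transition state was 0.28 Å too long. The other new contact appears with a C6-N3 distance of 1.97 Å, and the ring ends with a C6-N3 distance of 1.48 Å at the product end of the path. The blind forecast of 2.00 Å for C6-N3 at the transition state was 0.03 Å too long, which counts as a hit.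

The question of how high the saddle point lies needs a convention: barriers are counted from the complex of the two partners; unless something else is named they are given in electronic energy, in the gas phase, at ωB97M-V/def2-TZVP//B3LYP-D3(BJ)/def2-SVP. Counted in another way, the calculation yields a 63.0 kcal/mol barrier in electronic energy above the separated molecules at B3LYP-D3(BJ)/def2-SVP in the gas phase. The climb from the complex comes out as a 69.4 kcal/mol barrier in electronic energy above the complex of the two partners at ωB97M-V/def2-TZVP//B3LYP-D3(BJ)/def2-SVP in the gas phase. Regarding this height, the blind forecast of 45.0 kcal/mol for the barrier in electronic energy above the complex of the two partners at ωB97M-V/def2-TZVP//B3LYP-D3(BJ)/def2-SVP in the gas phase was 24.4 kcal/mol too low. Across the whole step the computed balance is a reaction energy of -2.8 kcal/mol in electronic energy between the minima at the two ends of the path at ωB97M-V/def2-TZVP//B3LYP-D3(BJ)/def2-SVP in the gas phase.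

What remains is how much of the bonding change has been made at the top. Here by bond order is meant the Wiberg bond order in the IAO basis, by charge the IAO charge, at B3LYP-D3(BJ)/def2-SVP. In the calculation, C5-C2 stands at 30% of its change in bond order at the transition state, and C6-N3 stands at 43% of its change in bond order. The two double bonds retain a C5-C6 bond order of 1.27 and a C2-N3 bond order of 1.21. The two forming bonds have made 36% of their change in bond order on average. As to where the saddle point sits on the path, the blind forecast that the transition state would be central does not hold: this is an early transition state.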